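`O=[C:4]1[CH2:6][C:8](c2cc(F)cc(F)c2)=[C:2](C(F)(F)F)[CH2:9][O:3]1`

The reactant is a six-membered lactone with one carbon-carbon double bond in its ring. That double bond joins C8 and C2, and each of its carbons carries a substituent: a difluorophenyl group on C8 and a trifluoromethyl group on C2. Each of the two also has a methylene neighbour in the ring. C6 stands beside C8, and C9 stands beside C2. The methylene carbon C6 is bonded to the carbonyl carbon C4, and the methylene carbon C9 is bonded to the ring oxygen O3, which is in turn bonded to C4. The substituted carbons are thus separated from the ester group on either side by one methylene unit.

With labels on the reacting atoms, the step reads `O=[C:4]1[CH2:6][C:8](c2cc(F)cc(F)c2)=[C:2](C(F)(F)F)[CH2:9][O:3]1>>O=[C:4]=[O:3].Fc1cc(F)cc([C:8](=[CH2:6])[C:2](C(F)(F)F)=[CH2:9])c1`.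

The step drawn here, read from left to right, is a retro-hetero-Diels-Alder loss of carbon dioxide from a 3,6-dihydro-2-pyranone to a diene.

The drawing fixes the bookkeeping. C6-C4 and C9-O3 break. C6-C8 and C2-C9 each rise to a double bond, C8-C2 drops to a single bond, and O3-C4 rises to a double bond. C4 and its two oxygens leave as carbon dioxide, and C6, C8, C2 and C9 remain as the diene. The structures show which bonds must change; they do not show the order of those changes or their cost.

What can be reasoned from the structures alone? The forecaster reasoned that both breaking bonds lie on one cyclic array of six atoms, so the process should be pericyclic and pass through a single transition state with no intermediate. The forecaster reasoned that the barrier would come from breaking two sigma bonds, with limited compensation from the forming pi bonds at the transition state. The forecaster judged the carbon-oxygen single bond of the ring to be the weaker and more polarizable of the two. C9-O3 should therefore lengthen first, and C6-C4 should lag until the diene completes. The forecaster concluded that the transition state should be central, since the ring would have to open substantially for both bonds to break while product-like features would still be incomplete.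

Turning to the calculation, the level is B3LYP-D3(BJ)/def2-SVP in the gas phase and the energies are given in electronic energy, unless something else is named; a barrier is counted from the minimum at the reactant end of the path. Throughout, the bond orders are of Wiberg's kind, in the IAO basis.

What to watch are the two ring bonds that break; 1% into the stretch of the path in which the bonds change, the electronic energy at B3LYP-D3(BJ)/def2-SVP in the gas phase stands at 11.0 kcal/mol above the minimum at the reactant end of the path; C6-C4 is 1.53 Å long (bond order 0.93), C9-O3 is 1.57 Å long (0.86).

The next matter is the form of the energy profile, and with it the height of its summit. As to the form, the blind forecast that the path would run in one stage holds: the path has a single stage. The profile has a barrier in electronic energy above the minimum at the reactant end of the path at B3LYP-D3(BJ)/def2-SVP in the gas phase that comes to 37.9 kcal/mol. Beside it stands a barrier in electronic energy above the minimum at the reactant end of the path at ωB97M-V/def2-TZVP//B3LYP-D3(BJ)/def2-SVP in the gas phase that comes to 43.9 kcal/mol. Concerning the height, the blind forecast of 40.0 kcal/mol for the barrier in electronic energy above the minimum at the reactant end of the path at B3LYP-D3(BJ)/def2-SVP in the gas phase was 2.1 kcal/mol too high.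

Where on the path does this summit stand? The transition state lies at 52% of the stretch of the path in which the bonds change. The two ring bonds are worth reading again at that place, since the question of position rests on how far each has come. In the molecule there, 52% into the stretch of the path in which the bonds change, the electronic energy at B3LYP-D3(BJ)/def2-SVP in the gas phase stands at 37.9 kcal/mol above the minimum at the reactant end of the path; C6-C4 is 1.77 Å long (bond order 0.61), C9-O3 is 2.18 Å long (0.28). Regarding the location of the saddle point, the blind forecast that the transition state would be central holds: judged by how far the bond changes have come, the transition state is central.

Do the two breaking bonds change together, or one after the other? The midpoint of each bond's change gives the plainest reading. C9-O3 reaches half of its change at 40% of the stretch of the path in which the bonds change, and C6-C4 reaches half of its change at 60% of that stretch. At the transition state, C9-O3 is further along than C6-C4. The blind forecast that C9-O3 would change before C6-C4 along the path holds: along the path C9-O3 changes before C6-C4.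

One further point of the path remains to be read, with the same two ring bonds in view. 99% into the stretch of the path in which the bonds change, the electronic energy at B3LYP-D3(BJ)/def2-SVP in the gas phase stands at 16.7 kcal/mol above the minimum at the reactant end of the path; C6-C4 is 2.36 Å long (bond order 0.08), C9-O3 is 2.48 Å long (0.02). The point at 99% of that stretch is not the path's end: its energy stands 19.8 kcal/mol above the minimum at the product end of the path. The whole step comes with a reaction energy in electronic energy between the minima at the two ends of the path at B3LYP-D3(BJ)/def2-SVP in the gas phase that comes to -3.1 kcal/mol.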